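How high is the barrier to turning the naphthalene about its bond to the imidazole? Start from the drawing: `[C@@H](C)(C(=O)O)[S:2][c:10]1[n:7](-[c:5]2[cH:6]ccc3[c:9]2[cH:3]ccc3)[c:1]2c(ccc[n:4]2)n1`. The moving part is N7-C5, which joins the imidazole ring, fused to a pyridine ring, to naphthalene carbon C5. S2 carries a propanoic acid chain. The step is a rotation about the bond between two aromatic rings, through the flat form. Around N7-C5, C10 bears a sulfur substituent, C1 belongs to a fused ring, C9 belongs to a fused ring and C6 bears a hydrogen. Going through the plane brings C10 past C6 and C1 past C9. A neural network potential named OrbMol v2 gave both geometries and energies.

The forecaster took the flat form first and looked at its two contacts. On one side the sulfur on C10 pressed against H6 on C6, a serious contact but not a severe one, as the long bond to sulfur could splay outward, the outer angles of the imidazole ring opened the substituent away from the naphthalene, and the side chain could rotate its alkyl and acid parts clear. On the other side H3 pointed at N4, which carried only a lone pair, and that seemed far softer than hydrogen against hydrogen, perhaps even weakly attractive, though it still asked for some in-plane bending at the fused ring edge. Pairing the sulfur with the plain ortho hydrogen and the peri hydrogen with the lone pair looked like the gentler route through the plane, even with noticeable bending of the N7-C5 bond and of both rings. The forecaster called the barrier enough for slow turning at ordinary temperatures. For the start, the sulfur and the peri hydrogen were taken to drive the rings towards perpendicular, with faint attraction of sulfur or N4 to the hydrogens holding them a little short of it.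

Now the numbers. Energies are gas-phase electronic energy, measured from the starting minimum, if nothing else is said. The calculation gives a 26.8 kcal/mol barrier in electronic energy and a barrier of 27.8 kcal/mol in free energy at 298 K, Grimme's treatment of low modes. The path began from one initial conformer. The guess for the barrier in electronic energy, 18.0 kcal/mol, proved 8.8 kcal/mol too low. End minus start is 0.1 kcal/mol in electronic energy, too little to call one the lower. In free energy at 298 K the end lies at -0.5 kcal/mol against the start. The potential imitates ωB97M-V in def2-TZVPD. On to the geometry. The angle between the two ring planes reads 5° in the transition structure, against about 75° in the first minimum and about 80° in the second minimum. The forecast of 79° for the twist at the start was about 4° too wide. At the saddle point the torsion angle C10-N7-C5-C9 comes to 173°. Where C10 passes C6, the nearest approach is S2···H6 at 2.16 Å. On the edge where C1 faces C9, the closest contact at the saddle point is N4···H3 at 2.08 Å. The angle C10-N7-C5 passes from 127° in the first minimum to 125° at the transition state and to 127° in the second minimum. At the transition state N7-C5 stands at 1.45 Å; it is 1.43 Å in the first minimum and 1.43 Å in the second minimum. Only this passage was computed, not the one that brings C10 past C9.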